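The forecaster could see the structures, the bonds that change, the level and the medium. It could see no number of the calculation. I start from the same place and take one step at a time.

The step as drawn is `Cl[C:1]([CH:3]=[C:9]=[O:4])=[O:2].COCC[CH:7]=[O:5]>>COCC[C@H:7]1[O:2][C:1](Cl)=[CH:3][C:9](=[O:4])[O:5]1`.

The step drawn here, read from left to right, is a [4+2] cycloaddition of an alpha-oxoketene with a carbonyl compound to a 1,3-dioxin-4-one.

Partner A is `[O:4]=[C:9]=[CH:3][C:1](=[O:2])Cl`, which bears C1, O2, C3, O4 and C9, and partner B is `COCC[CH:7]=[O:5]`, which bears O5 and C7.

I read the structures before anything else. In partner A, C1 bears chlorine and the carbonyl oxygen O2, and C1 is joined to C3. C3 is double-bonded to C9, and C9 is double-bonded to O4, so this end is a ketene. In partner B, C7 is double-bonded to O5 and bears a hydrogen and a chain with an ether oxygen in it. Two bonds form, O2-C7 and C9-O5. The product holds a six-membered ring. As drawn, O2-C1 drops to a single bond, C3-C9 drops to a single bond, and C7-O5 drops to a single bond. C1-C3 rises to a double bond. I commit to that reading and move on.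

Now I follow the forecaster. The forecaster reasoned that C9 should be strongly electrophilic next to O4 and the acyl chloride. It reasoned that the chlorine on C1 should make C9 poorer still in electrons. The forecaster expected the lone pair of O5 to be drawn to C9. It judged C7 to be only moderately electrophilic. It thought O2 a weak donor. The forecaster concluded that C9-O5 should be substantially formed at the transition state, while O2-C7 should stay long and should be the longer of the two. The forecaster assumed that neither partner should need much distortion. It expected the ketene to pay a small price for bending. The forecaster judged that the barrier should be set by that oxygen attack and that small cost. The forecaster concluded that the transition state should be early because the second bond would still be unformed.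

Now the calculation, one item at a time. The optimised saddle point has a single imaginary frequency of 178i cm-1.

I take O2-C7. The optimised structure has O2-C7 at 2.25 Å at the transition state. The forecast of 2.35 Å for O2-C7 was 0.10 Å too long, which counts as a hit. For scale, the path ends with O2-C7 at 1.44 Å at the product end of the path.

Then C9-O5. Here the saddle point holds C9-O5 at 1.77 Å at the transition state. The forecast of 1.85 Å for C9-O5 was 0.08 Å too long, which counts as a hit. For scale again, the path ends with C9-O5 at 1.38 Å at the product end of the path.

Lengths alone leave me short of a measure of bonding. Bond orders are Wiberg bond orders in the IAO basis and charges are IAO charges, at B3LYP-D3(BJ)/def2-SVP. The saddle point carries a bond order of 0.14 for O2-C7 at the transition state and a bond order of 0.44 for C9-O5. O2-C7 has covered 15% of the way to its product bond order, and C9-O5 has covered 45% of the way to its product bond order. On average the two forming bonds stand at 30% of their change in bond order. The blind forecast that the transition state would be early holds: this is an early transition state. C9-O5 is further along than O2-C7 at the transition state.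

Now the motion over the saddle point. O2-C7 makes up 35% of the stretching of the two forming bonds in the imaginary mode, and C9-O5 makes up 65% of the stretching of the two forming bonds in the imaginary mode.

Next I check the bonds already drawn. Inside partner A, the saddle point has a bond order of 1.27 for C1-C3 at the transition state, a bond order of 1.64 for O2-C1 and a bond order of 1.36 for C3-C9. Beside these stand a bond order of 1.96 for O4-C9 and, in partner B, a bond order of 1.63 for C7-O5.

Now the charges. Partner A has taken up 0.25 e of charge at the transition state, and partner B has given up 0.25 e of charge at the transition state. I go atom by atom, each with its two values. The path opens with O5 with a charge of -0.41 e at the reactant end of the path and reaches O5 with a charge of -0.31 e at the transition state. Its partner atom in the new bond starts from C9 with a charge of 0.53 e at the reactant end of the path and reaches C9 with a charge of 0.48 e at the transition state. At the other forming bond, the path opens with O2 with a charge of -0.38 e at the reactant end of the path and reaches O2 with a charge of -0.44 e at the transition state. Its carbon starts from C7 with a charge of 0.27 e at the reactant end of the path and reaches C7 with a charge of 0.32 e at the transition state.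

Only now do I turn to energies. Barriers are counted from the separated molecules; unless something else is named they are given in electronic energy, in the gas phase, at ωB97M-V/def2-TZVP//B3LYP-D3(BJ)/def2-SVP. For the whole step I have a reaction energy in electronic energy between the separate, relaxed molecules of the two sides at ωB97M-V/def2-TZVP//B3LYP-D3(BJ)/def2-SVP in the gas phase that comes to -24.3 kcal/mol.

Then the cost of reshaping each partner. The calculation assigns an electronic distortion energy of partner A of 21.4 kcal/mol at B3LYP-D3(BJ)/def2-SVP in the gas phase. Beside it stands an electronic distortion energy of partner B of 5.1 kcal/mol at B3LYP-D3(BJ)/def2-SVP in the gas phase. Against these stands an electronic interaction energy of -27.6 kcal/mol between the two distorted partners at the transition state at B3LYP-D3(BJ)/def2-SVP in the gas phase. At this level, the ketene, partner A, pays more for its distortion than the small price the forecaster expected.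

That leaves the height of the step, and the calculation gives a 3.9 kcal/mol barrier in electronic energy above the separated molecules at ωB97M-V/def2-TZVP//B3LYP-D3(BJ)/def2-SVP in the gas phase. The blind forecast of 17.0 kcal/mol for the barrier in electronic energy above the separated molecules at ωB97M-V/def2-TZVP//B3LYP-D3(BJ)/def2-SVP in the gas phase was 13.1 kcal/mol too high.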